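`[Pd+:1]([c:3]1c([C@@H]2[C@H](C2)C(C)(F)F)cc(-c2c(=O)[nH]c(=O)[nH]c2)nn1)(<-[P:5](c1ccccc1)(c1ccccc1)c1ccccc1)<-[OH:2][B-:4](O)(O)[c:6]1sccc1`

We start with the two aryl groups: a pyridazine ring sits on Pd1 through C3, and a thiophene ring sits on B4 through C6. The pyridazine also carries a cyclopropane ring bearing a difluoroethyl group, and a uracil ring. We write the step on the board: `[Pd+:1]([c:3]1c([C@@H]2[C@H](C2)C(C)(F)F)cc(-c2c(=O)[nH]c(=O)[nH]c2)nn1)(<-[P:5](c1ccccc1)(c1ccccc1)c1ccccc1)<-[OH:2][B-:4](O)(O)[c:6]1sccc1>>[Pd:1](<-[OH:2][B:4](O)O)(<-[P:5](c1ccccc1)(c1ccccc1)c1ccccc1)([c:6]1sccc1)[c:3]1nnc(cc1[C@H]1C[C@@H]1C(F)(C)F)-c1c([nH]c(=O)[nH]c1)=O`. As drawn, the step is a transmetalation from a bound boronate. B4 carries C6, O2 and a pair of hydroxyl groups, and O2 links B4 to Pd1. The energies and geometries were obtained with OrbMol v2 (a neural network potential). The phosphine is triphenylphosphine, bound through P5. C6 already touches Pd1 at the start, though the drawing shows no bond between the two.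

The forecaster saw a cationic palladium centre with C6 already leaning onto the metal opposite P5, and judged the ring of palladium, oxygen, boron and carbon to be preorganised, with little reorganisation needed. It reasoned that the thienyl group was electron-rich and that its bond to the tetrahedral boron was weak and already polarised, so this carbon ought to migrate readily to the electrophilic metal over a low barrier. It took the main cost to be stretching C6-B4 while boron began to planarise, partly repaid by growing overlap between palladium and carbon. Because the step ran downhill, it placed the saddle point early to central, with Pd1-C6 still well above its final length. It pictured the product as neutral trigonal boric acid held weakly through O2, and it set a strong new palladium-carbon bond and the loss of charge separation against the lost carbon-boron bond and the weaker hold on O2. The net result, it concluded, was clearly exothermic.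

Now we turn to the calculation. Gas-phase electronic energy is meant, measured from the first minimum, unless said otherwise. We find a saddle point 10.2 kcal/mol above the start in electronic energy. The barrier belongs to one starting conformer. For the barrier in electronic energy the forecast stood at 8.0 kcal/mol, 2.2 kcal/mol too low. With thermal terms added, we reach a free energy barrier of 9.1 kcal/mol at 298 K (low modes treated after Grimme). The potential was fitted to ωB97M-V with def2-TZVPD. The bond Pd1-C6 is completed, and C6-B4 is lost. Pd1-C6 passes from 2.31 Å through 2.13 Å at the transition state to 2.04 Å, and for the forming bond at the saddle point the guess stood at 2.20 Å, 0.07 Å too long. C6-B4 is 1.66 Å before the step and 2.03 Å in the transition structure, and the forecast of 1.90 Å for the breaking bond at the transition state came out 0.13 Å too short. Around Pd1, C6 faces P5 and O2 faces C3 in the transition state. Before the step the angle C6-Pd1-O2 is 69°, at the transition state 79°, after the step 89°. Before the step the angle C3-Pd1-O2 is 169°, at the transition state 170°, after the step 174°. On the oxygen bridge, B4-O2 moves from 1.53 Å through 1.46 Å at the transition state to 1.39 Å. Among the remaining ligands, Pd1-P5 goes from 2.26 Å through 2.30 Å in the transition state to 2.35 Å, and Pd1-C3 goes from 1.96 Å before the step to 1.97 Å in the transition state and to 1.96 Å after the step. Counted from the start, the final form is 2.4 kcal/mol lower in electronic energy. On end minus start in electronic energy the forecaster offered -14.0 kcal/mol, which is 11.6 kcal/mol too low. In free energy at 298 K, the end minus the start is -4.0 kcal/mol. The profile also gives 12.6 kcal/mol in electronic energy for the reverse step. No further arrangement of the groups round palladium was computed.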